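The case is a single step at a rhodium centre: `[RhH:3]<-1(<-[CH:1](=[CH2:2]1)CN1c2ccccc2SC(C1=O)(C)C)(<-[C-]#[O+])(<-[P](C)(C)c1ccccc1)<-[C-]#[O+]>>[Rh:3]([C@@H:1](CN1c2ccccc2SC(C)(C)C1=O)[CH3:2])(<-[P](C)(c1ccccc1)C)(<-[C-]#[O+])<-[C-]#[O+]`. By the drawing, C2-H3 forms, and Rh3-H3 and Rh3-C2 break. The change drawn is an insertion of an alkene into a rhodium-hydrogen bond that gives the branched alkyl. In the starting complex Rh3 carries dimethylphenylphosphine and two carbon monoxide ligands. The alkene carries on C1 a methylene arm that ends at the nitrogen of a lactam ring, a ring fused to benzene that also holds sulfur and a carbon with two methyl groups. The alkene starts turned across the bond from Rh3 to H3 and must line up on the way. At the finish rhodium holds C1 as an alkyl carbon, the phosphine and both carbonyl ligands remain in place, and C2 is a methyl group. OrbMol v2 (a neural network potential) supplied structures and energies.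

A forecast came first, and it saw the drawing, the type of step and a note on the start, and no number. The forecaster read the start as a crowded, saturated hydride, roughly a trigonal bipyramid, with H3 axial and the alkene in the equatorial plane, and judged that the alkene had to rotate and the ligand framework distort toward a square-based shape before H3 could reach C2. That turning, the forecaster reasoned, would give up some back-donation into the alkene, with the carbon monoxide ligands competing for the same electron density, so much of the barrier would be reorganisation and not bond breaking. Hydride transfer itself seemed easy on rhodium, but placing the metal on the substituted C1, beside the lactam arm and near the phosphine, looked like a modest steric penalty on the branched path. The product was pictured as an unsaturated, square-planar alkyl that gained a rhodium-carbon sigma bond and a carbon-hydrogen bond while losing the alkene's hold and the hydride bond, its open site perhaps partly filled by a weak contact from the arm, which left the step slightly uphill. The saddle was imagined as a compact arrangement with H3 still firmly on the metal, the bond from rhodium to H3 stretched only slightly and the new bond from C2 to H3 still long.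

The calculation gives the following geometry. Rh3-H3 moves from 1.57 Å at the outset to 1.63 Å at the top. The guess of 1.63 Å for Rh3-H3 in the transition structure met the computed value. At the top C2-H3 is 1.62 Å, at the finish 1.09 Å. The guess for C2-H3 in the transition structure, 1.72 Å, lay 0.10 Å too long. At the top Rh3-C2 comes to 2.26 Å. Rh3-C1 comes to 2.15 Å at the top. At the outset C1-C2 is 1.39 Å, at the top 1.42 Å, at the finish 1.53 Å. At the top the angle C1-Rh3-H3 comes to 79°. The angle Rh3-H3-C2 is 88° at the top. At the top the atoms Rh3, C1, C2 and H3 make up the ring of the transfer.

OrbMol v2 was fitted to ωB97M-V/def2-TZVPD; a small network trained at that level on like steps corrected the electronic energies. The energy profile of the step comes next. The scale is gas-phase electronic energy, from the first minimum. The step climbs a barrier of 14.2 kcal/mol. A single starting conformer lies behind the barrier. The guess of 12.0 kcal/mol for the barrier came out 2.2 kcal/mol too low. The second minimum sits 7.5 kcal/mol below the first. For the end minus the start the forecast stood at 2.0 kcal/mol, 9.5 kcal/mol too high. From the second minimum the same saddle point stands at a barrier of 21.7 kcal/mol for the way back. Electronic energies contain no zero-point energy, while a hydrogen moves in this step. Forms with the ligands rearranged were not computed. The other steps of the cycle were not computed.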